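I start with what the forecaster had in front of it. The structures lay before it: `[CH2:3]=[CH:9]C(=[OH+])/[CH:7]=[CH:6]/F` going to `OC1=C[C@H](F)C[CH+]1`. It also had the level, the medium and the list of bonds that change. It saw no number of the calculation.

I read the drawing first. The cation is an open chain with a hydroxyl-bearing carbon in the middle. C9 and C3 make up the arm on one side. C7 and C6 make up the arm on the other. C6 carries the fluorine. C3 is a bare methylene end. C3 and C6 are the chain ends, and C3-C6 is the new bond. The product is a five-membered ring. That is my reading, and I move on.

Now the forecaster's reasoning. The forecaster pictured the chain closing at those two ends. It thought that the charge spread over five carbons would gather on three ring carbons. The forecaster reasoned that the fluorine would stabilize the reactant more than the transition state. That should push the barrier up. The hydroxyl group was expected to help the cation being formed and to keep the barrier in check, but that premise is probably mistaken: the group ends up on the middle carbon of the allyl cation and stabilizes the open chain more than the ring. For the new bond, the forecaster pictured two trigonal carbons twisting toward each other. It expected partial bonding between them at the saddle point. It concluded that the geometry would lie roughly midway along the path, and it committed to a value for the barrier and a value for the length.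

Now I turn to the calculation. What follows is electronic energy at ωB97M-V/def2-TZVP on geometries from B3LYP-D3(BJ)/def2-SVP in the gas phase wherever nothing else is named, with each barrier counted from the minimum at the reactant end of the path.

How high is the climb? The calculation gives an 18.9 kcal/mol barrier in electronic energy above the minimum at the reactant end of the path at ωB97M-V/def2-TZVP//B3LYP-D3(BJ)/def2-SVP in the gas phase. The blind forecast of 21.0 kcal/mol for the barrier in electronic energy above the minimum at the reactant end of the path at ωB97M-V/def2-TZVP//B3LYP-D3(BJ)/def2-SVP in the gas phase lies 2.1 kcal/mol over the calculated value. The closed ring comes with a reaction energy of 6.3 kcal/mol in electronic energy between the minima at the two ends of the path at ωB97M-V/def2-TZVP//B3LYP-D3(BJ)/def2-SVP in the gas phase.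

Next I look inside the structures. Charges are IAO charges and bond orders are Wiberg bond orders in the IAO basis, at B3LYP-D3(BJ)/def2-SVP. On the methylene end I find C3 with a charge of -0.16 e at the reactant end of the path, then C3 with a charge of -0.21 e at the transition state. On the fluorine-bearing end I find C6 with a charge of 0.30 e at the reactant end of the path, then C6 with a charge of 0.26 e at the transition state.

The new bond is my next question. The optimised saddle point has C3-C6 at 2.01 Å. The forecast of 2.15 Å for C3-C6 is 0.14 Å longer than the calculated value and counts as a hit. The ring then carries C3-C6 at 1.55 Å at the product end of the path.

How far has each bond come at the saddle point? I see a C3-C6 bond order of 0.47 at the transition state, a C3-C9 bond order of 1.44 and a C7-C6 bond order of 1.28. C3-C6 has covered 48% of the way to its product bond order. Along the path the bonds change in one stage. As to where the saddle point sits on the path, the blind forecast that the transition state would be central holds: this is a central transition state.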